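A: Start with what is drawn. The reactant is `[H]/N=[C:5](/C)[O:6][CH:7]1C[NH:3]1`. C5 carries a methyl group and an imine nitrogen, and it is tied through O6 to C7. C7 is a ring carbon of a three-membered ring that also holds a methylene group and N3, which bears a hydrogen.

B: And the product?

A: `[H]/N=[C:5](/C)[NH:3]C[CH:7]=[O:6]`. N3 now sits on C5, and the methylene group links it to C7, which has become an aldehyde carbon. Reading the two side by side: N3-C5 forms, C5-O6 breaks, N3-C7 breaks, and C7-O6 rises to a double bond.

B: The reacting atoms N3, C5, O6 and C7 form a ring of four atoms at the transition state. What would one expect from that?

A: A forecaster who saw only the structures reasoned that N3 is a good nucleophile and that the imine nitrogen makes C5 a fair electrophile. It therefore expected the new bond from N3 to C5 to develop before the bond from C5 to O6 lengthens. The forecaster pictured a stage of addition and then a stage of fragmentation over a single saddle. The forecaster reasoned that, because fragmentation comes behind addition in a tight four-centre arrangement, the saddle should sit near the middle. The barrier, it thought, should be that of an uncatalysed four-centre process, eased by the opening of the small ring.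

B: Then walk the path. What are the conventions?

A: For the energies, the level is B3LYP-D3(BJ)/def2-SVP in the gas phase and the energies are given in electronic energy, unless something else is named; a barrier is counted from the minimum at the reactant end of the path. For the bonds, the bond orders are of Wiberg's kind, in the IAO basis.

B: Show me the molecule on the way up, with an eye on the two bonds at C5 and on the ring bond.

A: On the climb, at 26% of the stretch of the path in which the bonds change the electronic energy at B3LYP-D3(BJ)/def2-SVP in the gas phase is 39.6 kcal/mol above the minimum at the reactant end of the path, with N3-C5 at 1.94 Å (bond order 0.33), C5-O6 at 1.78 Å (0.56), N3-C7 at 1.47 Å (0.90).

B: Where does the saddle come?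

A: In the calculation the transition state lies at 37% of the stretch of the path in which the bonds change. The top of the path corresponds to a barrier of 43.7 kcal/mol in electronic energy above the minimum at the reactant end of the path at B3LYP-D3(BJ)/def2-SVP in the gas phase. A single-point refinement on the same geometry yields a barrier of 45.5 kcal/mol in electronic energy above the minimum at the reactant end of the path at ωB97M-V/def2-TZVP//B3LYP-D3(BJ)/def2-SVP in the gas phase.

B: How does that sit with the blind number?

A: On the height, the blind forecast of 38.0 kcal/mol for the barrier in electronic energy above the minimum at the reactant end of the path at B3LYP-D3(BJ)/def2-SVP in the gas phase was 5.7 kcal/mol too low.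

B: And the location of the saddle?

A: The blind forecast that the transition state would be central holds: judged by how far the bond changes have come, the transition state is central.

B: Now the far side. What I want to see there is the ring bond from N3 to C7 and what remains between C5 and O6.

A: On the product side, at 74% of the stretch of the path in which the bonds change the electronic energy at B3LYP-D3(BJ)/def2-SVP in the gas phase is 10.1 kcal/mol above the minimum at the reactant end of the path, with N3-C5 at 1.47 Å (bond order 0.96), C5-O6 at 2.33 Å (0.03), N3-C7 at 1.90 Å (0.25).

B: Which of the two breaking bonds goes when?

A: As for these two, along the path C5-O6 changes before N3-C7.

B: And the pair at C5, the one the addition picture turned on?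

A: Regarding that pair, the blind forecast that N3-C5 would change before C5-O6 along the path has the numbers leaning against it: the bond orders on the climb put C5-O6 ahead, though the lead is not wide enough on every measure for a firm call.

B: That leaves the number of stages.

A: About the form of the path: the forecast that the path would run in two stages does not hold: the path runs in one stage.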